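Start with what sits on the reacting atoms in `c1ccc([C:1]#[N+:5][S-:4])cc1.CS[C:3](C)=[CH2:8]>>CS[C@:3]1(C)[C:1](c2ccccc2)=[N:5][S:4][CH2:8]1`. On the left, a phenyl ring stands on C1, and N5 joins C1 to the terminal sulfur S4. N5 carries the formal positive charge and S4 the formal negative one. In the other molecule, C3 bears a methyl group and a methylthio group, and C8 is a bare methylene end.

What has to change? The new bonds C1-C3 and S4-C8 form, C1-N5 drops from a triple to a double bond, and C3-C8 drops to a single bond. The product `CS[C@@]1(C)CSN=C1c1ccccc1` holds a five-membered ring.

The step drawn here, read from left to right, is a 1,3-dipolar cycloaddition of a nitrile sulfide to an alkene.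

What could be foreseen from these structures alone? The forecaster reasoned that a nitrile sulfide would be a very reactive dipole. It expected that reactivity to keep the barrier down and the approach of C1 to C3 to push it up somewhat. The forecaster reasoned that two pi bonds would be traded for two new single bonds. It expected a strongly downhill reaction from that trade. The forecaster thought that a carbon-sulfur bond would release less energy than a carbon-oxygen bond in the same place.

How high is the barrier? What follows is electronic energy at ωB97M-V/def2-TZVP on geometries from B3LYP-D3(BJ)/def2-SVP in the gas phase, with each barrier counted from the separated molecules, wherever nothing else is named. The calculation finds a 14.3 kcal/mol barrier at ωB97M-V/def2-TZVP//B3LYP-D3(BJ)/def2-SVP in the gas phase, in electronic energy, above the separated molecules. The blind forecast of 13.5 kcal/mol for the barrier in electronic energy above the separated molecules at ωB97M-V/def2-TZVP//B3LYP-D3(BJ)/def2-SVP in the gas phase came out 0.8 kcal/mol too low, which counts as a hit.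

Does that figure stay put when the kind of energy changes? Zero-point energy comes in next, and the same saddle point then carries a 15.0 kcal/mol barrier at ωB97M-V/def2-TZVP//B3LYP-D3(BJ)/def2-SVP in the gas phase, in electronic energy with zero-point energy, above the separated molecules. Passing to enthalpy gives a 14.7 kcal/mol barrier at ωB97M-V/def2-TZVP//B3LYP-D3(BJ)/def2-SVP in the gas phase, in enthalpy, above the separated molecules. With harmonic free energy the step faces a 27.4 kcal/mol barrier at ωB97M-V/def2-TZVP//B3LYP-D3(BJ)/def2-SVP in the gas phase, in free energy (harmonic, 1 atm), above the separated molecules. Treating the low modes after Grimme yields a 28.3 kcal/mol barrier at ωB97M-V/def2-TZVP//B3LYP-D3(BJ)/def2-SVP in the gas phase, in free energy (low modes after Grimme, 1 atm), above the separated molecules.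

One choice remains open, the reference state of the free energy. The standard state of a free energy for dissolved molecules is a fixed concentration on the molar scale, in place of a fixed pressure. On that footing the harmonic treatment gives a 25.5 kcal/mol barrier at ωB97M-V/def2-TZVP//B3LYP-D3(BJ)/def2-SVP in the gas phase, in free energy (harmonic, 1 M), above the separated molecules. The Grimme treatment of the low modes gives a 26.4 kcal/mol barrier at ωB97M-V/def2-TZVP//B3LYP-D3(BJ)/def2-SVP in the gas phase, in free energy (low modes after Grimme, 1 M), above the separated molecules.

Where does the step lead?

The path ends with a -39.0 kcal/mol reaction energy at ωB97M-V/def2-TZVP//B3LYP-D3(BJ)/def2-SVP in the gas phase, in electronic energy, between the minima at the two ends of the path.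

The same path carries a -30.3 kcal/mol reaction energy at B3LYP-D3(BJ)/def2-SVP in the gas phase, in electronic energy, between the minima at the two ends of the path.

The two sides show a -47.6 kcal/mol reaction energy at ωB97M-V/def2-TZVP//B3LYP-D3(BJ)/def2-SVP in the gas phase, in electronic energy, between the separate, relaxed molecules of the two sides.

The blind forecast of -42.0 kcal/mol for the reaction energy in electronic energy between the separate, relaxed molecules of the two sides at ωB97M-V/def2-TZVP//B3LYP-D3(BJ)/def2-SVP in the gas phase came out 5.6 kcal/mol too high.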